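Look at the groups around the reacting atoms in `CC[N+:9](=[CH2:3])[O-:2].CCC[C:1]#[N:5]>>CCC[C:1]1=[N:5][CH2:3][N:9](CC)[O:2]1`. The step drawn here, read from left to right, is a 1,3-dipolar cycloaddition of a nitrone to a cyano group. Start with the nitrone, and what do you see on N9? An ethyl group, and N9 carries the formal positive charge. N9 is double-bonded to C3, a methylene end with two hydrogens, and single-bonded to O2, which carries the formal negative charge. What about the other molecule? Its cyano group has C1 triply bonded to N5; C1 bears a propyl group, and N5 bears no substituent. Which bonds change, then? Two bonds form: C3-N5 joins the methylene end of the nitrone to the nitrogen of the cyano group, and O2-C1 joins the nitrone oxygen to the cyano carbon. C3-N9 drops to a single bond, and N5-C1 drops from a triple to a double bond. The product has a five-membered ring of C1, N5, C3, N9 and O2, and it carries no formal charges. The structures are the gas-phase ones throughout, and a solvent model is laid on them in single-point calculations; as its zero a barrier has the separated molecules; barriers are told in electronic energy, at B3LYP-D3(BJ)/def2-SVP. In the gas phase this step's barrier is 10.6 kcal/mol; in a conductor-like polarizable continuum model of acetonitrile it is 15.6 kcal/mol: the change of medium shifts the barrier by +5.0 kcal/mol. In the class as counted, 56 steps, a median shift of +4.1 kcal/mol is found, and a span of +1.6 kcal/mol to +6.2 kcal/mol for eight of ten; this step is one of the counted; it lies within that span. As for a further step of this class, its barrier in the gas phase plus 4.1 kcal/mol stands for the one in the conductor-like model of acetonitrile, the margin being 2.5 kcal/mol (so far does the span reach from its median); no error of a continuum model is in that margin, only the spread of the shift; the margin of this class is larger than half of its median shift (2.5 kcal/mol against 4.1 kcal/mol): in eight of ten counted steps the barrier shifts the same way, by +1.6 kcal/mol at one end and +6.2 kcal/mol at the other. Taking this step as the case, 10.6 kcal/mol plus 4.1 kcal/mol is 14.7 kcal/mol; the barrier computed in the conductor-like model of acetonitrile is 15.6 kcal/mol, so that 0.9 kcal/mol lies between the two, inside the margin; without the 4.1 kcal/mol of the rule the gap is 5.0 kcal/mol.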